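`O=C1CC[N+:3](=[CH2:7])[N-:8]1.C[C:6](C)=[CH2:1]`

Note to self on this step. N3 carries the positive charge and the exocyclic methylene C7, and N8 carries the negative charge and sits next to the ring carbonyl. In the other partner, C6 bears two methyl groups and C1 is the bare methylene end. The dipole partner is a five-membered ring. As drawn: `O=C1CC[N+:3](=[CH2:7])[N-:8]1.C[C:6](C)=[CH2:1]>>C[C:6]1(C)[N:8]2C(=O)CC[N:3]2[CH2:7][CH2:1]1`. C7-C1 and N8-C6 form, and C7-N3 and C1-C6 each drop to a single bond. The step drawn here, read from left to right, is a 1,3-dipolar cycloaddition of an azomethine imine to an alkene.

The forecaster reasoned that the ring carbonyl pulls charge off N8. It reasoned that the charge pattern of the two partners gives a good match for both new bonds. The forecaster argued that an alkene with no activating group should offer only weak polarization. It expected the quaternary carbon at C6 to cost something at the transition state. The forecaster judged that the weak polarization and the methyl groups on C6 would push the barrier up. For the reaction energy, the forecaster reasoned that two pi bonds are exchanged for two sigma bonds. It mistakenly expected the loss of the dipole's charge separation to reduce the energy released, though losing charge separation is in itself stabilizing and tends to release more. The forecaster expected the step to run downhill all the same.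

From here on, the level is ωB97M-V/def2-TZVP//B3LYP-D3(BJ)/def2-SVP in the gas phase, the energies are given in electronic energy and a barrier is counted from the separated molecules, unless something else is named. The calculation finds a barrier that comes to 8.8 kcal/mol in electronic energy above the separated molecules at ωB97M-V/def2-TZVP//B3LYP-D3(BJ)/def2-SVP in the gas phase. On that height, the blind forecast of 14.0 kcal/mol for the barrier in electronic energy above the separated molecules at ωB97M-V/def2-TZVP//B3LYP-D3(BJ)/def2-SVP in the gas phase turned out 5.2 kcal/mol too high.

Now the ladder of energy kinds, from the same saddle point. Zero-point energy comes first, with a barrier that comes to 10.6 kcal/mol in electronic energy with zero-point energy above the separated molecules at ωB97M-V/def2-TZVP//B3LYP-D3(BJ)/def2-SVP in the gas phase. Enthalpy gives a barrier that comes to 9.8 kcal/mol in enthalpy above the separated molecules at ωB97M-V/def2-TZVP//B3LYP-D3(BJ)/def2-SVP in the gas phase. Free energy opens with a barrier that comes to 23.8 kcal/mol in free energy (harmonic, 1 atm) above the separated molecules at ωB97M-V/def2-TZVP//B3LYP-D3(BJ)/def2-SVP in the gas phase. The treatment of low modes comes next, with a barrier that comes to 23.7 kcal/mol in free energy (low modes after Grimme, 1 atm) above the separated molecules at ωB97M-V/def2-TZVP//B3LYP-D3(BJ)/def2-SVP in the gas phase. The standard state is the reference concentration or pressure at which a free energy is quoted, and for dissolved molecules it is a fixed molar concentration, not a gas pressure. The switch of standard state brings a barrier that comes to 21.8 kcal/mol in free energy (low modes after Grimme, 1 M) above the separated molecules at ωB97M-V/def2-TZVP//B3LYP-D3(BJ)/def2-SVP in the gas phase.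

The other question is where the count starts. The two partners also form a complex at the reactant end of the path, and that minimum is a zero of its own. From it the calculation has a barrier that comes to 16.4 kcal/mol in electronic energy above the complex of the two partners at ωB97M-V/def2-TZVP//B3LYP-D3(BJ)/def2-SVP in the gas phase. The last rung of the free-energy ladder, from that same zero, is a barrier that comes to 18.7 kcal/mol in free energy (low modes after Grimme, 1 M) above the complex of the two partners at ωB97M-V/def2-TZVP//B3LYP-D3(BJ)/def2-SVP in the gas phase. Counted from the complex of the two partners the barrier in electronic energy at B3LYP-D3(BJ)/def2-SVP in the gas phase is 9.4 kcal/mol higher than counted from the separated molecules. Keep basis-set superposition in mind: with a double-zeta basis, partners that sit close use each other's basis functions, so the complex and the saddle point both come out a few kcal/mol too low relative to the separated molecules.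

Now where the step leads. The step has a reaction energy that comes to -38.9 kcal/mol in electronic energy between the minima at the two ends of the path at ωB97M-V/def2-TZVP//B3LYP-D3(BJ)/def2-SVP in the gas phase. The path has a reaction energy that comes to -34.8 kcal/mol in electronic energy between the minima at the two ends of the path at B3LYP-D3(BJ)/def2-SVP in the gas phase. The two sides have a reaction energy that comes to -46.5 kcal/mol in electronic energy between the separate, relaxed molecules of the two sides at ωB97M-V/def2-TZVP//B3LYP-D3(BJ)/def2-SVP in the gas phase. The blind forecast of -35.0 kcal/mol for the reaction energy in electronic energy between the separate, relaxed molecules of the two sides at ωB97M-V/def2-TZVP//B3LYP-D3(BJ)/def2-SVP in the gas phase turned out 11.5 kcal/mol too high.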